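In `COCC[CH2:2][C:9](=[O:8])[N-:5][N+:4](C)(C)C>>COCC[CH2:2][N:5]=[C:9]=[O:8].C[N:4](C)C`, the acyl carbon C9 bears the doubly bonded O8, the methylene carbon C2 and N5. N5 carries a formal negative charge and is bonded to N4, which carries a formal positive charge and three methyl groups. C2 stands at one end of a chain of three methylene carbons, and a methoxy group caps the other end. The step drawn here, read from left to right, is a Curtius-type rearrangement of an N-acyl aminimide, the carbon group passing from the acyl carbon to nitrogen as the tertiary amine leaves. The reactant `COCC[CH2:2][C:9](=[O:8])[N-:5][N+:4](C)(C)C` is one molecule, neutral overall, with its two opposite formal charges on adjacent nitrogen atoms. Three drawn bonds are made or lost: C2-C9 breaks, N5-N4 breaks and C2-N5 forms. C9-N5 rises to a double bond. The two products are an isocyanate, `COCC[CH2:2][N:5]=[C:9]=[O:8]`, and trimethylamine, `C[N:4](C)C`. In the isocyanate, N5 bears C2 and carries no formal charge, and C9 stands between N5 and O8 with a double bond to each. N4 is neutral in trimethylamine, bonded to three methyl carbons.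

Both barriers start from the reactant at its lowest located minimum; B3LYP-D3(BJ)/def2-SVP, gas phase, is the level of geometries, harmonic frequencies and energies alike; in this class one molecule passes through the saddle point. To the electronic barrier is added the change in zero-point energy, the energy that a molecule's vibrations keep even at absolute zero. With zero-point energy the barrier of this step reads 28.6 kcal/mol, in electronic energy 32.6 kcal/mol: they differ by the correction, -4.0 kcal/mol. Four in five of 33 counted steps of the class show a correction from -4.2 kcal/mol to -3.9 kcal/mol, median -4.0 kcal/mol; this step's correction lies inside that range. The class's lesson for a further step: electronic barrier less 4.0 kcal/mol for the barrier with zero-point energy; a margin of 0.2 kcal/mol covered at least four in five counted steps. On this step the rule predicts 28.6 kcal/mol, the calculation finds 28.6 kcal/mol, 0.0 kcal/mol away, inside the margin.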